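Question: how does the formyl carbon-hydrogen bond of `[H]/N=C/C=O` add to the triple bond of `CC#N`, what does the saddle point look like, and how high is the barrier?

Begin with the groups as drawn. In `[H]/N=C/[CH:1]=O` the carbon C1 carries a doubly bonded oxygen, the hydrogen H1 and an imine carbon whose nitrogen bears a hydrogen. In `C[C:4]#[N:7]` the carbon C4 carries a methyl group and is triply bonded to N7, which has no other neighbour. The product `[H]/N=C/[C:1](=O)/[N:7]=[CH:4]/C` is one molecule. Set beside the reactants, it shows what has to change. C1-N7 forms. C4-H1 forms. C1-H1 breaks. C4-N7, drawn triple in the reactant, is drawn double in the product. The four reacting atoms C1, H1, C4 and N7 make up a ring of four atoms at the transition state.

What would one expect from the structures alone? The forecaster pictured the hydrogen sitting roughly between its two carbons in this four-membered arrangement. It reasoned that the orbitals in such a ring should align poorly and that neither partner would give the hydrogen transfer much help, so the barrier was expected to be high. The forecaster thought the nitrile nitrogen a poor nucleophile toward C1. In the forecaster's view the imine next to C1 would make the formyl hydrogen a little more hydridic, which should ease its departure toward C4, but this premise is mistaken: an imine bound through carbon withdraws electrons. The forecaster judged that the product should be the more stable side, so the hydrogen transfer was expected to stand somewhat early. On that reasoning C1-H1 should be clearly stretched, while C4-H1 was expected to be still long. The forecaster concluded that the breaking bond would have lost more of its order than the forming one had gained, so that C1-H1 would be the further along of the two.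

Now the geometry at the saddle point. The calculation gives 1.40 Å for C4-H1 and 1.85 Å for C1-N7 and 1.38 Å for C1-H1 at the transition state. On the breaking bond: the forecast of 1.38 Å for C1-H1 was exactly right, which counts as a hit. On the forming bond to hydrogen: the forecast of 1.48 Å for C4-H1 was 0.08 Å too long, which counts as a hit.

How far has each bond come? A word on the measure: the bond orders are of Wiberg's kind, in the IAO basis and the charges are IAO charges, at B3LYP-D3(BJ)/def2-SVP on the data set's geometries. On the two bonds to hydrogen, C1-H1 has made 56% of its change in bond order at the transition state, and C4-H1 has made 43% of its change in bond order. On the new bond between the partners, C1-N7 has made 39% of its change in bond order. The triple bond of the nitrile shows a bond order of 2.15 for C4-N7. On the two bonds to H1: the blind forecast that C1-H1 would be further along than C4-H1 at the transition state has the numbers leaning in its favour: they put C1-H1 ahead, though not by enough on every measure for a firm call. Against the carbon-nitrogen bond the comparison can be made: C1-H1 is further along than C1-N7 at the transition state, and at the transition state, C4-H1 and C1-N7 are about equally far along. As a whole, on average the three forming and breaking bonds stand at 46% of their change in bond order at the transition state, and the saddle point is central.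

Which atoms carry charge in the ring? The calculation finds a charge of 0.36 e on C1 at the transition state and a charge of -0.32 e on N7, the two atoms that bond to each other. The hydrogen between the carbons has a charge of 0.06 e on H1.

Only now the energies. By convention, the level is B3LYP-D3/TZVP in the gas phase and the energies are given in electronic energy, unless something else is named; a barrier is counted from the separate reactants, each as the data set optimised it on its own. Bond orders and charges are ours, at B3LYP-D3(BJ)/def2-SVP on the geometries of the RGD1 data set; the energies are that set's own, at B3LYP-D3/TZVP; the set assigned the saddle point to this reaction with a trained classifier, and it reports no path followed from it at a DFT level. The calculation gives a barrier in electronic energy at B3LYP-D3/TZVP in the gas phase (above the separate reactants, each as the data set optimised it on its own) that comes to 61.2 kcal/mol. On the height: the blind forecast of 50.0 kcal/mol for the barrier in electronic energy at B3LYP-D3/TZVP in the gas phase (above the separate reactants, each as the data set optimised it on its own) was 11.2 kcal/mol too low. Comparing the two sides, the calculation gives a -12.3 kcal/mol reaction energy in electronic energy at B3LYP-D3/TZVP in the gas phase (between the molecules of the two sides, each as the data set optimised it on its own). For the way back it gives a 73.5 kcal/mol reverse barrier in electronic energy at B3LYP-D3/TZVP in the gas phase (above the product as the data set optimised it on its own).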